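`C=CC[N+:6](=[CH2:5])[O-:1].CN(C)C(=O)[C:8]#[CH:2]`

The bonds to be made are C5-C8 and O1-C2, in the step `C=CC[N+:6](=[CH2:5])[O-:1].CN(C)C(=O)[C:8]#[CH:2]>>C=CC[N:6]1[CH2:5][C:8](C(=O)N(C)C)=[CH:2][O:1]1`. No bond is drawn as breaking outright: C5-N6 drops to a single bond, and C8-C2, triple in the reactant, is double in the product. N6 carries a positive formal charge and O1 a negative one in `C=CC[N+:6](=[CH2:5])[O-:1]`. In `C=CC[N:6]1[CH2:5][C:8](C(=O)N(C)C)=[CH:2][O:1]1` both atoms are neutral, and N6, C5, C8, C2 and O1 make up a five-membered ring. The dimethylamide group stands on C8, and C2 is the terminal carbon.

The step drawn here, read from left to right, is a 1,3-dipolar cycloaddition of a nitrone to an alkyne.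

How high is the barrier of this step, and is that height one number or several? What happens to it when the kind of energy changes, and what happens when the level of theory changes on the same structures?

What follows is electronic energy at ωB97M-V/def2-TZVP on geometries from B3LYP-D3(BJ)/def2-SVP in the gas phase, with each barrier counted from the separated molecules, wherever nothing else is named. On that convention the step has a 7.5 kcal/mol barrier at ωB97M-V/def2-TZVP//B3LYP-D3(BJ)/def2-SVP in the gas phase, in electronic energy, above the separated molecules.

Zero-point energy is the vibrational energy that a molecule keeps even at absolute zero. With that term included, the step has an 8.9 kcal/mol barrier at ωB97M-V/def2-TZVP//B3LYP-D3(BJ)/def2-SVP in the gas phase, in electronic energy with zero-point energy, above the separated molecules. Beside it, at B3LYP-D3(BJ)/def2-SVP in the gas phase, electronic energy with zero-point energy in place of electronic energy raises the barrier, counted from the separated molecules, by 1.4 kcal/mol. The next kind is enthalpy, where the step has an 8.4 kcal/mol barrier at ωB97M-V/def2-TZVP//B3LYP-D3(BJ)/def2-SVP in the gas phase, in enthalpy, above the separated molecules. As a shift, at B3LYP-D3(BJ)/def2-SVP in the gas phase, enthalpy in place of electronic energy moves the barrier, counted from the separated molecules, by 0.9 kcal/mol: the two values count as about the same.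

Free energy brings a 21.8 kcal/mol barrier at ωB97M-V/def2-TZVP//B3LYP-D3(BJ)/def2-SVP in the gas phase, in free energy (harmonic, 1 atm), above the separated molecules. Its shift reads as follows in the geometries' own method: at B3LYP-D3(BJ)/def2-SVP in the gas phase, free energy (harmonic, 1 atm) in place of electronic energy raises the barrier, counted from the separated molecules, by 14.3 kcal/mol. The treatment of the low modes brings a 22.7 kcal/mol barrier at ωB97M-V/def2-TZVP//B3LYP-D3(BJ)/def2-SVP in the gas phase, in free energy (low modes after Grimme, 1 atm), above the separated molecules. Beside that barrier, at B3LYP-D3(BJ)/def2-SVP in the gas phase, free energy (low modes after Grimme, 1 atm) in place of electronic energy raises the barrier, counted from the separated molecules, by 15.2 kcal/mol.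

The standard state is the remaining term. For the harmonic treatment the step has a 19.9 kcal/mol barrier at ωB97M-V/def2-TZVP//B3LYP-D3(BJ)/def2-SVP in the gas phase, in free energy (harmonic, 1 M), above the separated molecules, and at B3LYP-D3(BJ)/def2-SVP in the gas phase, free energy (harmonic, 1 M) in place of electronic energy raises the barrier, counted from the separated molecules, by 12.4 kcal/mol. For the low modes the step has a 20.8 kcal/mol barrier at ωB97M-V/def2-TZVP//B3LYP-D3(BJ)/def2-SVP in the gas phase, in free energy (low modes after Grimme, 1 M), above the separated molecules, and at B3LYP-D3(BJ)/def2-SVP in the gas phase, free energy (low modes after Grimme, 1 M) in place of electronic energy raises the barrier, counted from the separated molecules, by 13.3 kcal/mol.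

The structures now stay fixed and only the level of theory changes. Level after level on the same structures (the saddle point and the minima on both sides, from B3LYP-D3(BJ)/def2-SVP), the barrier in electronic energy above the separated molecules in the gas phase reads 2.1 kcal/mol at B3LYP-D3(BJ)/def2-SVP, 7.4 kcal/mol at B3LYP-D3(BJ)/def2-TZVP, 3.9 kcal/mol at M06-2X/6-31G(d), 4.5 kcal/mol at ωB97X-D/def2-SVP and 7.5 kcal/mol at ωB97M-V/def2-TZVP. Three shifts stand beside this list, each against the level of the geometries. For the larger basis of the same functional, going from B3LYP-D3(BJ)/def2-SVP to B3LYP-D3(BJ)/def2-TZVP//B3LYP-D3(BJ)/def2-SVP, in electronic energy in the gas phase, raises the barrier, counted from the separated molecules, by 5.3 kcal/mol. Next, going from B3LYP-D3(BJ)/def2-SVP to M06-2X/6-31G(d)//B3LYP-D3(BJ)/def2-SVP, in electronic energy in the gas phase, raises the barrier, counted from the separated molecules, by 1.8 kcal/mol. Then, going from B3LYP-D3(BJ)/def2-SVP to ωB97X-D/def2-SVP//B3LYP-D3(BJ)/def2-SVP, in electronic energy in the gas phase, raises the barrier, counted from the separated molecules, by 2.4 kcal/mol.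

The step leads to the ring of `C=CCN1CC(C(=O)N(C)C)=CO1`. The step has a reaction energy of -46.6 kcal/mol at ωB97M-V/def2-TZVP//B3LYP-D3(BJ)/def2-SVP in the gas phase, in electronic energy, between the minima at the two ends of the path. The same path has a reaction energy of -44.3 kcal/mol at B3LYP-D3(BJ)/def2-SVP in the gas phase, in electronic energy, between the minima at the two ends of the path.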